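Take the reacting atoms of `c1coc([C@@H:3]2[N:7]=[CH:1][CH2:9]2)n1>>c1coc(/[CH:3]=[N:7]/[CH:1]=[CH2:9])n1` and ask what each one carries. What stands on C3? One hydrogen, the bond to N7, the bond to C9, and an oxazole ring, attached through the ring carbon that lies between its oxygen and its nitrogen. That oxazole ring is the one substituent in the molecule, and C3 is the one stereocentre as drawn. And the other three atoms? N7 carries no group at all: it has C3 on one side and C1 on the other, and its double bond goes to C1. C1 carries one hydrogen. C9 is a methylene group, with two hydrogens and no substituent. You can now place the oxazole ring exactly: directly on C3, and one atom away from both N7 and C9. The molecule on the left is a four-membered ring of C3, N7, C1 and C9.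

As drawn, from left to right, this step is a four-electron ring opening of a 1-azetine.

What has to happen to the bonds? Read the two sides against each other, atom by atom. C9-C3 breaks, and it is the one bond that goes outright. No bond forms between atoms that were apart on the left. The other three bonds of the ring stay in place and change their order. C9-C1 rises to a double bond. N7-C3 rises to a double bond. C1-N7 drops to a single bond.

Where does that leave the atoms? On the right you have an open chain, running C3, N7, C1, C9. Where the reactant has one double bond, between N7 and C1, the product has two, N7-C3 and C9-C1, on either side of C1-N7. C9 and C3, joined on the left, now stand at the two ends of that chain. C9 is a methylene end, and C1 still holds its one hydrogen. C3 keeps its hydrogen and is no longer a stereocentre. Each hydrogen stays on its own atom, and both sides hold the same atoms. The oxazole ring stands on C3 on both sides of the arrow, with its own bonds as drawn on the left.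

At B3LYP-D3(BJ)/def2-SVP in the gas phase: electronic energies, counted from the minimum at the reactant end of the path; a bond's progress is the share made of its change in Wiberg bond order between the path's two ends. 28.0 kcal/mol up to the saddle point, -11.0 kcal/mol from end to end of the path. The saddle point has C9-C3 at 2.10 Å (bond order 0.56). The 284 steps of its class, computed alike, have a median of 46% for how far the breaking bond has come at the saddle point, and eight of ten lie between 44% and 50%; here it is 45%: this step lies at the lower edge of that span, within a point of its end. Of these steps the half with a reaction energy of -6.2 kcal/mol or under has its saddle points at a median of 45%, the other half at 47%: in this class the bonds have come less far at the saddle points of the more downhill steps; this step is of the more downhill half. Three classes computed alike, in the order of their median reaction energies, each with that median and with the median of how far the bonds have come at its saddle points: 46 steps of the kind a 1,3-dipolar cycloaddition of a nitrile ylide to an alkyne: -91.5 kcal/mol, 16%; 66 steps of the kind a transfer of two hydrogens from formic acid to a carbonyl group, drawn as one step: -17.7 kcal/mol, 42%; this step's own class, 284 steps: -6.2 kcal/mol, 46%. On a next step of this step's class allow for 4 points to either side of the class's median: eight of ten or more of its steps lie within that; less far the more downhill that next step is.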